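Two bonds are made and two are broken in `CC[S:2]C.Clc1ccc([C:9](=[O:5])[O:3][OH:1])cc1>>CC[S@:2](C)=[O:1].Clc1ccc([C:9]([OH:5])=[O:3])cc1`: S2-O1 and H1-O5 form, while O1-H1 and O1-O3 break. Two other bonds change order: O3-C9 rises to a double bond and C9-O5 drops to a single bond. The sulfide `CC[S:2]C` holds S2 between an ethyl group and a methyl group, and neither group has a bond that changes. The peroxy acid `[O:5]=[C:9]([O:3][OH:1])c1ccc(Cl)cc1` carries the chain H1, O1, O3, C9, with O5 double-bonded to C9. Its six-membered carbon ring bears the chlorine atom para to C9, and no bond of the ring changes.

Start at O1. In the peroxy acid it has two neighbours, H1 and O3, and both of these bonds are lost in this step, so O1 leaves the acid. Its new partner is S2, which starts with two neighbours, both carbon atoms, and gains O1 as a third. The sulfoxide `CC[S@:2](C)=[O:1]` is drawn with a double bond between S2 and O1 and with one configuration at S2. H1 ends on O5, the carbonyl oxygen of the acid, which stands three bonds from O1 along the chain through O3 and C9. With O1 gone, O3 keeps C9 as its one neighbour, and O5 has two neighbours, C9 and the former H1. In `[O:3]=[C:9]([OH:5])c1ccc(Cl)cc1` the two oxygen atoms of the acid group have exchanged roles: O3 is now the carbonyl oxygen and O5 the hydroxyl oxygen. One oxygen atom has passed from the acid to sulfur, and what remains is the chlorinated carboxylic acid. The calculation treats all six changes as one step, with one saddle point between two minima. How high is this saddle point?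

Each number in a solvent rests on single points at the gas-phase geometries, in electronic energy at B3LYP-D3(BJ)/def2-SVP, and is set against the gas phase; the barrier is counted from the complex of the two partners; up to 0.5 kcal/mol counts as about the same. The calculation gives the step a barrier of 13.3 kcal/mol in the gas phase. In the conductor-like model acetonitrile lowers the barrier by 3.5 kcal/mol and toluene lowers it by 1.9 kcal/mol. In SMD acetonitrile lowers the barrier by 2.7 kcal/mol and toluene lowers it by 1.4 kcal/mol. The two continuum models part most for acetonitrile: SMD gives a barrier 0.8 kcal/mol higher than the conductor-like model. Charges are IAO charges. The named atoms are S2 of the sulfide and O1, O3, O5, C9 and H1 of the peroxy acid group; at them S2-O1 and H1-O5 form, O1-H1 and O1-O3 break, O3-C9 rises to a double bond and C9-O5 drops to a single bond. The named atoms bear 0.59 e more charge, whatever its sign, at the transition state than at the reactant end of the path. Take 100 steps computed alike whose named atoms bear over 0.10 e more charge, signs aside, at the transition state: acetonitrile in the conductor-like model lowers the barrier in 62 of them, leaves it about the same in 21 and raises it in 17; this step is among the 62 with the lower barrier; in SMD acetonitrile lowers this step's barrier.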